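Before any calculation, I look at what sits on the reacting atoms. The step is `O=[C:8]=[C:2](F)F.C[C:7]#[C:5]CC#N>>C[C:7]1=[C:5](CC#N)[C:8](=O)[C:2]1(F)F`. On the ketene, C2 carries two fluorines, and C8 next to it carries the oxygen. On the alkyne, C7 carries a methyl group, while C5 carries a methylene with a cyano group at its far end. Comparing the two sides of the drawing, C2-C7 forms and C8-C5 forms. C2-C8 drops to a single bond, and C5-C7 is drawn triple on the left and double on the right. The product has a four-membered ring made of C2, C8, C5 and C7, with the oxygen still on C8 and the fluorines still on C2.

As drawn, from left to right, this step is a [2+2] cycloaddition of a ketene with an alkyne to a cyclobutenone.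

The saddle point and the minima on both sides were optimised at B3LYP-D3(BJ)/def2-SVP, and every other level here is a single point on those structures. That leaves plain questions for someone planning this reaction. How high is the barrier? What happens to that number when the count starts from the complex of the two partners? How far does it differ from level to level?

Unless the sentence names something else, read every energy as electronic energy at B3LYP-D3(BJ)/def2-SVP in the gas phase and every barrier as measured from the separated molecules. Starting from the two molecules apart, the calculation finds a barrier of 1.0 kcal/mol above the separated molecules, in electronic energy at B3LYP-D3(BJ)/def2-SVP in the gas phase. The two partners also have a minimum where they lie together, and the climb from there comes out as a barrier of 6.4 kcal/mol above the complex of the two partners, in electronic energy at B3LYP-D3(BJ)/def2-SVP in the gas phase. Counted from the complex of the two partners the barrier in electronic energy at B3LYP-D3(BJ)/def2-SVP in the gas phase is 5.4 kcal/mol higher than counted from the separated molecules. One caution: in a basis of this size each partner borrows the other's basis functions once the two are close, which lowers the complex and the transition state by a few kcal/mol against the separated molecules (basis-set superposition).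

What do the two single points give? The one that keeps the basis set of the optimisation has a barrier of 5.0 kcal/mol above the separated molecules, in electronic energy at ωB97X-D/def2-SVP//B3LYP-D3(BJ)/def2-SVP in the gas phase. The remaining one has a barrier of 5.7 kcal/mol above the separated molecules, in electronic energy at ωB97X-D/6-311+G(d,p)//B3LYP-D3(BJ)/def2-SVP in the gas phase.

Now the two ends of the step, from ketene and alkyne to the cyclobutenone. The optimisation's own level gives a reaction energy that comes to -76.3 kcal/mol between the separate, relaxed molecules of the two sides, in electronic energy at B3LYP-D3(BJ)/def2-SVP in the gas phase. The single point with the same basis set gives a reaction energy that comes to -82.0 kcal/mol between the separate, relaxed molecules of the two sides, in electronic energy at ωB97X-D/def2-SVP//B3LYP-D3(BJ)/def2-SVP in the gas phase. The remaining single point gives a reaction energy that comes to -78.3 kcal/mol between the separate, relaxed molecules of the two sides, in electronic energy at ωB97X-D/6-311+G(d,p)//B3LYP-D3(BJ)/def2-SVP in the gas phase.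

Back to the barrier, with each single point set against the optimisation's own level, in the same order. With B3LYP-D3(BJ)/def2-SVP as the reference, ωB97X-D/def2-SVP//B3LYP-D3(BJ)/def2-SVP gives a barrier, counted from the separated molecules, that is 4.0 kcal/mol higher, in electronic energy in the gas phase. For the remaining single point, with B3LYP-D3(BJ)/def2-SVP as the reference, ωB97X-D/6-311+G(d,p)//B3LYP-D3(BJ)/def2-SVP gives a barrier, counted from the separated molecules, that is 4.7 kcal/mol higher, in electronic energy in the gas phase.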